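I read the groups at the reacting atoms off the drawn reaction: `c1ccc(c2ccccc12)C[C@@H](C)C/C=C/C#CC(C)([C:2](=O)[O-:6])C.C[CH2:3][Br:9]>>c1ccc(C[C@@H](C)C/C=C/C#CC(C)(C)[C:2](=O)[O:6][CH2:3]C)c2c1cccc2.[Br-:9]`. O6 is a carboxylate oxygen with a formal negative charge, and it sits on C2. The carbon next to C2 bears two methyl groups and the triple bond. From there the chain runs through a double bond to a stereocentre and a naphthalene ring system, all of it unlabelled. C3 is a methylene carbon that bears a methyl group and Br9. In the product, O6 carries the ethyl group, and Br9 stands alone as bromide with a formal negative charge. O6-C3 forms. C3-Br9 breaks. The step is a displacement of halide from an alkyl halide by a carboxylate. I have one saddle point between these two sides. How high is it? Which kind of energy do I quote, and what is my zero? I fix my convention now: barriers count from the separated molecules, in gas-phase electronic energy, where nothing else is named. Both energies and geometries were obtained with OrbMol v2, a neural network potential. I begin with the bare number: this step has a barrier of 2.6 kcal/mol above the separated molecules, in electronic energy. Next I turn to free energy, and I pin down one term. The treatment of low modes after Grimme gives each vibration an entropy between that of a harmonic oscillator and that of a free rotor, closer to the rotor the softer the vibration, while zero-point energy and enthalpy stay harmonic. Now for the shift: the barrier counted from the isolated molecules climbs by 13.2 kcal/mol when free energy (1 atm, 298 K, low modes treated after Grimme) takes the place of electronic energy. That places the step at a barrier of 15.8 kcal/mol above the separated molecules, in free energy. One question remains: where does the count begin? Two partners offer me two zeros. I go back to electronic energy, and the same saddle point has a barrier of 14.9 kcal/mol above the two partners' complex, in electronic energy. I note the gap between the two zeros: counting from the two partners' complex instead of the separate molecules adds 12.3 kcal/mol to the electronic barrier. I finish with free energy, where this saddle point stands at a barrier of 15.2 kcal/mol above the partners' complex, in free energy. The path started from one initial conformer. The potential imitates ωB97M-V with def2-TZVPD.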